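The forecaster pictured, on seeing the two structures, a cycloaddition in which a three-atom unit adds across a carbon-carbon double bond. Let us put the molecules on the board before we follow that thought: partner A is `[CH:5]#[N+:9][NH-:4]`, which bears N4, C5 and N9, and partner B is `CO/[CH:8]=[CH:7]/[N+](=O)[O-]`, which bears C7 and C8. As drawn, the chain of partner A runs from the carbon end C5 through the positively charged N9 to N4, which carries the negative formal charge and one hydrogen. In partner B the methoxy group stands on C8 and the nitro group on C7. The product is `CO[C@H:8]1[NH:4][N:9]=[CH:5][C@@H:7]1[N+](=O)[O-]`, a ring of five atoms as drawn. Two new bonds are needed to make it: C5-C7 forms and N4-C8 forms. No bond is broken outright.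

Now the reasoning we are retelling. The forecaster reasoned that the methoxy group would push electron density through the double bond onto C7. It thought that C7 would therefore be the nucleophilic end of the alkene, and that C5 would be the most electrophilic site of the other molecule. The carbon-carbon contact was thus expected to be the shorter of the two at the saddle point. The nitrogen-carbon contact was expected to stay long, since the forecaster judged C8 to be shielded and deactivated by its methoxy group. It argued as well that contacts of that kind should be long at such saddle points anyway.

On the energy, the forecaster reasoned that this three-atom unit should be very reactive toward a polarized alkene. It expected the pairing of the two molecules to bring the barrier down, while it thought that bringing them together and disturbing the conjugation within the alkene would cost something. The ring closure was expected to release free energy, and with long contacts the forecaster concluded that the saddle point would lie early.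

We turn to the optimised saddle point, where the reacting atoms form a ring of five atoms. We start with the carbon-carbon contact, for which the calculation finds a C5-C7 distance of 2.27 Å at the transition state. On that distance, the forecast of 2.20 Å for C5-C7 is 0.07 Å shorter than the calculated value and counts as a hit. At the other end of the ring the geometry has an N4-C8 distance of 2.37 Å. The forecast of 2.50 Å for N4-C8 is 0.13 Å longer than the calculated value and counts as a hit. For scale, we write down where both contacts end up: a C5-C7 distance of 1.51 Å at the product end of the path and an N4-C8 distance of 1.46 Å.

How far have the bonds come? We need a convention for that: charges are IAO charges and bond orders are Wiberg bond orders in the IAO basis, at B3LYP-D3(BJ)/def2-SVP. Counted in this way, C5-C7 stands at 26% of its change in bond order at the transition state, and N4-C8 stands at 22% of its change in bond order. Across the pair, the two forming bonds have made 24% of their change in bond order on average. As for the place of the saddle point on the path, the blind forecast that the transition state would be early holds: the transition state is early.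

We can also ask what passes between the two molecules there. In the orbital energies, the gap from the HOMO of partner B to the LUMO of partner A at B3LYP-D3(BJ)/def2-SVP, 6.7 eV, is larger than the gap from the HOMO of partner A to the LUMO of partner B at B3LYP-D3(BJ)/def2-SVP, 4.4 eV. In the charges, partner A has given up 0.03 e of charge at the transition state.

Now the energies, and the convention comes before them: energies are given in free energy (harmonic, 1 M) at ωB97M-V/def2-TZVP//B3LYP-D3(BJ)/def2-SVP in the gas phase, unless something else is named, and a barrier is counted from the complex of the two partners. Let us begin with the cost of bending each molecule into shape, where the electronic distortion energy of partner B at B3LYP-D3(BJ)/def2-SVP in the gas phase, 6.7 kcal/mol, is smaller than that of partner A, 12.5 kcal/mol. Against these costs stands the attraction between the bent molecules, and the 12.5 kcal/mol of electronic energy to distort partner A, the 6.7 kcal/mol of electronic energy to distort partner B and the electronic interaction energy of -16.7 kcal/mol between them add up to the barrier of 2.5 kcal/mol in electronic energy above the separated molecules at B3LYP-D3(BJ)/def2-SVP in the gas phase. Across the whole step we get a reaction energy in free energy (harmonic, 1 M) between the minima at the two ends of the path at ωB97M-V/def2-TZVP//B3LYP-D3(BJ)/def2-SVP in the gas phase that comes to -53.4 kcal/mol. What remains on the board is the climb itself, which comes out as a 12.7 kcal/mol barrier in free energy (harmonic, 1 M) above the complex of the two partners at ωB97M-V/def2-TZVP//B3LYP-D3(BJ)/def2-SVP in the gas phase. Set against this number, the blind forecast of 13.0 kcal/mol for the barrier in free energy (harmonic, 1 M) above the complex of the two partners at ωB97M-V/def2-TZVP//B3LYP-D3(BJ)/def2-SVP in the gas phase lies 0.3 kcal/mol over the calculated value and counts as a hit.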